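`C[Si](C)(C)C[C:3]1=[CH:8][CH2:9][O:7][S@@:6](=O)[CH2:4]1`

A trimethylsilylmethyl group sits on C3, the ring carbon joined by a double bond to C8, in the reaction `C[Si](C)(C)C[C:3]1=[CH:8][CH2:9][O:7][S@@:6](=O)[CH2:4]1>>C[Si](C)(C)C[C:3]([CH:8]=[CH2:9])=[CH2:4].O=[S:6]=[O:7]`. The step drawn here, read from left to right, is a retro-hetero-Diels-Alder loss of sulfur dioxide from a sultine to a diene.

The reactant `C[Si](C)(C)C[C:3]1=[CH:8][CH2:9][O:7][S@@:6](=O)[CH2:4]1` has a ring of six atoms, which runs C3, C8, C9, O7, S6, C4 and closes from C4 back onto C3. The ring holds one carbon-carbon double bond, C3-C8. C3 bears no hydrogen, C8 bears one, and C9 and C4 bear two each. The side chain on C3 is a methylene group linked to a silicon atom, and that silicon carries three methyl groups. S6 is joined to three atoms: the ring oxygen O7, the ring carbon C4 and an oxygen outside the ring, drawn with a double bond. S6 is also drawn with a defined configuration. Every atom of the ring takes part in a bond that changes, and nothing changes in the side chain as drawn. The oxygen outside the ring stays on S6.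

Two ring bonds break: C4-S6 and C9-O7. They lie on either side of the O7-S6 unit, which leaves the ring as one piece. C4-C3 rises to a double bond, C8-C9 rises to a double bond, and O7-S6 rises to a double bond. C3-C8 drops to a single bond. The products are the open-chain diene `[CH2:9]=[CH:8][C:3](=[CH2:4])C[Si](C)(C)C`, with C4 and C9 as its two methylene ends and the side chain still on C3, and sulfur dioxide `O=[S:6]=[O:7]`, in which S6 now bears two doubly bonded oxygens.

Geometries from B3LYP-D3(BJ)/def2-SVP; on them electronic energies in the gas phase, barriers from the reactant at its lowest located minimum. This step's barrier is 19.5 kcal/mol at B3LYP-D3(BJ)/def2-SVP and 23.5 kcal/mol at ωB97M-V/def2-TZVP: it moves by +4.0 kcal/mol. Over 105 steps of the class, computed alike, that change has a median of +4.9 kcal/mol; its middle eight tenths run from +3.5 kcal/mol to +7.6 kcal/mol: this step lies inside that span. The barrier at B3LYP-D3(BJ)/def2-SVP with the class's median added came within 2.7 kcal/mol of the barrier at ωB97M-V/def2-TZVP in eight of ten or more of these steps: allow for as much on a next step of the class. For this step the sum is 24.4 kcal/mol and the barrier at ωB97M-V/def2-TZVP 23.5 kcal/mol: 0.9 kcal/mol apart, within the allowance; with nothing added the two barriers lie 4.0 kcal/mol apart; this step is itself among the 105 steps counted.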